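Of the four paths open to `C/[CH:4]=[CH:2]/[CH:7]=[CH2:3]` and `O=[N+]([O-])/[CH:9]=[CH:8]/C(F)(F)F`, which has the lowest barrier, and can one be named at all?

A sceptic begins with what the drawing alone settles. One way of joining the two molecules is `C/[CH:4]=[CH:2]/[CH:7]=[CH2:3].O=[N+]([O-])/[CH:9]=[CH:8]/C(F)(F)F>>C[C@@H:4]1[CH:2]=[CH:7][CH2:3][C@H:9]([N+](=O)[O-])[C@H:8]1C(F)(F)F`. Here C3 bonds to C9 and C4 bonds to C8, and a ring of six atoms closes. The methyl group stands on C4, the nitro group on C9 and the trifluoromethyl group on C8. The other way of joining them is `C/[CH:4]=[CH:2]/[CH:7]=[CH2:3].O=[N+]([O-])/[CH:9]=[CH:8]/C(F)(F)F>>C[C@@H:4]1[CH:2]=[CH:7][CH2:3][C@H:8](C(F)(F)F)[C@H:9]1[N+](=O)[O-]`, where C3 bonds to C8 and C4 bonds to C9. Two new bonds form on every path. C7-C2 rises to a double bond, while C3-C7, C2-C4 and C9-C8 each drop to a single bond. The bonds alone give only two forks, meta and ortho, yet each comes under two names. The endo meta product is `C[C@@H]1C=CC[C@H]([N+](=O)[O-])[C@H]1C(F)(F)F` and the exo meta product is `C[C@H]1C=CC[C@H]([N+](=O)[O-])[C@H]1C(F)(F)F`. The endo ortho product is `C[C@@H]1C=CC[C@@H](C(F)(F)F)[C@@H]1[N+](=O)[O-]` and the exo ortho product is `C[C@@H]1C=CC[C@H](C(F)(F)F)[C@H]1[N+](=O)[O-]`.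

What has to be known next? For each path we need the geometry of its transition state, then its barrier, then whatever sets the paths apart. One matter of terms comes in here: bond orders are Wiberg bond orders in the IAO basis and charges are IAO charges, at B3LYP-D3(BJ)/def2-SVP.

How do the two forming bonds compare on each path? In the meta pairing, C4-C8 at the transition state of the endo meta path, 2.32 Å, is longer than C3-C9, 2.24 Å, and C4-C8 at the transition state of the exo meta path, 2.21 Å, is shorter than C3-C9, 2.34 Å. In the ortho pairing, C4-C9 at the transition state of the exo ortho path, 2.56 Å, is longer than C3-C8, 2.10 Å, and C4-C9 at the transition state of the endo ortho path, 2.46 Å, is longer than C3-C8, 2.17 Å.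

Geometry alone says nothing about height, so energies have to come in. For everything that comes now, the setting, unless another is named: electronic energy, ωB97M-V/def2-TZVP//B3LYP-D3(BJ)/def2-SVP, the gas phase, with a barrier measured from the separated molecules. Across the four paths, in rising order of the barrier in electronic energy above the separated molecules at ωB97M-V/def2-TZVP//B3LYP-D3(BJ)/def2-SVP in the gas phase: the exo ortho path, 9.8 kcal/mol, and the endo ortho path, 9.9 kcal/mol, about the same; the exo meta path, 12.0 kcal/mol, and the endo meta path, 12.8 kcal/mol, about the same.

Can the two ortho paths be separated? The barrier in electronic energy above the separated molecules at ωB97M-V/def2-TZVP//B3LYP-D3(BJ)/def2-SVP in the gas phase of the endo ortho path and that of the exo ortho path lie 0.1 kcal/mol apart, which counts as about the same. The exo ortho path and the endo ortho path lie too close to name a winner.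

And how do the meta paths stand against exo ortho? The barrier in electronic energy above the separated molecules at ωB97M-V/def2-TZVP//B3LYP-D3(BJ)/def2-SVP in the gas phase of the exo meta path lies 2.2 kcal/mol above that of the exo ortho path. The barrier in electronic energy above the separated molecules at ωB97M-V/def2-TZVP//B3LYP-D3(BJ)/def2-SVP in the gas phase of the endo meta path lies 3.0 kcal/mol above that of the exo ortho path. Over the whole series the calculation comes to a range of 3.0 kcal/mol between the lowest and the highest value of the barrier in electronic energy above the separated molecules at ωB97M-V/def2-TZVP//B3LYP-D3(BJ)/def2-SVP in the gas phase in the series.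

Do the products differ as well, once the ring has closed? In rising order of the reaction energy in electronic energy between the separate, relaxed molecules of the two sides at ωB97M-V/def2-TZVP//B3LYP-D3(BJ)/def2-SVP in the gas phase: the exo ortho path, -54.0 kcal/mol; the endo meta path, -52.4 kcal/mol, and the endo ortho path, -51.6 kcal/mol, and the exo meta path, -51.4 kcal/mol, about the same.

What then sets the transition states apart? One question at a time. Where on the path do they stand? The transition state is early in all four paths.

Which forming bond has come further on exo ortho? At the transition state of the exo ortho path, C3-C8 is further along than C4-C9.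

And on endo meta, where the two lengths are closest to each other among the paths with that name? C4-C8 and C3-C9 are about equally far along at the transition state of the endo meta path.

How does the charge on C8, the carbon that bears the trifluoromethyl group, compare from path to path? The meta saddle points carry C8 with a charge of -0.21 e at the transition state of the endo meta path and C8 with a charge of -0.19 e at the transition state of the exo meta path. The ortho saddle points carry C8 with a charge of -0.16 e at the transition state of the exo ortho path and C8 with a charge of -0.18 e at the transition state of the endo ortho path.

One check remains for a sceptic: how do the barriers read at the level used for the geometries? The calculation has a barrier on the exo ortho path of 1.1 kcal/mol in electronic energy above the separated molecules at B3LYP-D3(BJ)/def2-SVP in the gas phase. Beside it stands a barrier on the endo ortho path of 2.0 kcal/mol in electronic energy above the separated molecules at B3LYP-D3(BJ)/def2-SVP in the gas phase. Then comes a barrier on the exo meta path of 4.4 kcal/mol in electronic energy above the separated molecules at B3LYP-D3(BJ)/def2-SVP in the gas phase, and with it a barrier on the endo meta path of 4.8 kcal/mol in electronic energy above the separated molecules at B3LYP-D3(BJ)/def2-SVP in the gas phase.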